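`C[N-:7][N+:4]#[C:6]C1CCCC1.[CH2:3]=[O:9]`

What does swapping one group on C6 do to this ring closure, to its barrier and to each of its two new bonds?

Cyclopentyl member as drawn: `C[N-:7][N+:4]#[C:6]C1CCCC1.[CH2:3]=[O:9]>>C[N:7]1[N:4]=[C:6](C2CCCC2)[O:9][CH2:3]1`. The cyano member is the same reaction with a different group on C6: `C[N-:7][N+:4]#[C:6]C#N.[CH2:3]=[O:9]>>C[N:7]1[N:4]=[C:6](C#N)[O:9][CH2:3]1`. Reading the labels in `C[N-:7][N+:4]#[C:6]C1CCCC1`: C6 sits at the end of the triple bond to N4, N4 is bonded to N7, and N7 carries the methyl group and the formal negative charge, with the formal positive charge on N4. The partner `[CH2:3]=[O:9]` brings O9 and C3. Two bonds form, C6-O9 and N7-C3, and the product holds a ring of five atoms. O9-C3 drops to a single bond, and N4-C6 drops from a triple to a double bond.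

Where does the change sit? Directly on a reacting atom: the group hangs on C6, the atom that takes on O9. N7 is two bonds away from C6, through N4.

Open points for these notes: how high is the barrier in each member? Does the new bond on C6 look different between them? Does the new bond at N7, away from the group, look different too? Where does each reaction end?

Energies come in here. The setting, unless another is named: electronic energy, ωB97M-V/def2-TZVP//B3LYP-D3(BJ)/def2-SVP, the gas phase, with a barrier measured from the complex of the two partners. For the swap itself, the calculation has it that from the cyano member to the cyclopentyl member the barrier in electronic energy above the complex of the two partners at ωB97M-V/def2-TZVP//B3LYP-D3(BJ)/def2-SVP in the gas phase goes down by 4.3 kcal/mol, from 8.9 kcal/mol to 4.6 kcal/mol.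

Now each member's saddle point, one new bond at a time, beginning on the carbon that bears the group. How long is C6-O9 there? In the optimised structures, C6-O9 at the transition state of the cyano member, 2.13 Å, is shorter than that bond at the transition state of the cyclopentyl member, 2.26 Å. Bond order is the second measure to check. The bond orders are of Wiberg's kind, in the IAO basis, at B3LYP-D3(BJ)/def2-SVP. How much of its change has C6-O9 made? By that measure, the share of its change in bond order that C6-O9 has made at the transition state of the cyano member, 22%, is larger than that at the transition state of the cyclopentyl member, 16%.

Over to the other end of the forming ring, away from the group. How long is N7-C3? At this end, N7-C3 at the transition state of the cyano member, 2.13 Å, is longer than that bond at the transition state of the cyclopentyl member, 2.08 Å. And its share of change in bond order? Here the share of its change in bond order that N7-C3 has made at the transition state of the cyano member, 30%, and that at the transition state of the cyclopentyl member, 32%, are about the same.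

Where on the path do the two saddle points sit? The transition state is early in both members.

Then where the step ends. The reaction energy in electronic energy between the minima at the two ends of the path at ωB97M-V/def2-TZVP//B3LYP-D3(BJ)/def2-SVP in the gas phase for the cyclopentyl member, -58.6 kcal/mol, is lower than that for the cyano member, -56.7 kcal/mol.

Does the C6-O9 distance at the transition state go along with the barrier here?

In this pair the lower barrier in electronic energy above the complex of the two partners at ωB97M-V/def2-TZVP//B3LYP-D3(BJ)/def2-SVP in the gas phase goes with the longer C6-O9 distance at the transition state.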